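I start with the bonds. The step is `CC(C)(C)[C:4](=[O:5])[N-:7][N+:3]#[C:1]c1cccnc1>>CC(C)(C)[c:4]1[o:5][c:1](-c2cccnc2)[n:3][n:7]1`. C1-O5 has to form, and that is the one new bond drawn. No bond has to break outright. O5 is bonded to C4 and C1 carries the pyridine ring, so joining O5 to C1 closes a ring through N7 and N3. C4-O5 drops to a single bond. N7-C4 gains double-bond character. C1-N3 is drawn triple on the left and double in the ring. The left side has a negative charge on N7 and a positive charge on N3, and the right side has neither. The tert-butyl group stays on C4. I count the new ring in the product: one oxygen, two nitrogens, two carbons, five atoms.

The step drawn here, read from left to right, is a ring closure of an N-acyl nitrile imine to a 1,3,4-oxadiazole.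

Now I need numbers. How high is the saddle point on the way to that ring? From which minimum do I count? What happens when I change the energy method on the same geometries?

I fix the convention now: unless something else is named, an energy here is an electronic energy at ωB97M-V/def2-TZVP on geometries from B3LYP-D3(BJ)/def2-SVP in the gas phase and a barrier is counted from the reactant at its lowest located minimum. The climb comes out as a 4.7 kcal/mol barrier in electronic energy above the reactant at its lowest located minimum at ωB97M-V/def2-TZVP//B3LYP-D3(BJ)/def2-SVP in the gas phase.

Next, the starting point. This step begins from one molecule. There is no second partner to count from. One other zero remains, the minimum at the reactant end of the path. From there I write down a 4.7 kcal/mol barrier in electronic energy above the minimum at the reactant end of the path at ωB97M-V/def2-TZVP//B3LYP-D3(BJ)/def2-SVP in the gas phase.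

Now the method. I keep the geometries and change the energy. Side by side, the barrier in electronic energy above the reactant at its lowest located minimum in the gas phase, always with the saddle point and the minima on both sides as optimised at B3LYP-D3(BJ)/def2-SVP, comes to 6.0 kcal/mol at B3LYP-D3(BJ)/def2-SVP, 5.2 kcal/mol at B3LYP/6-31G(d), 7.4 kcal/mol at M06-2X/6-311+G(d,p), 6.1 kcal/mol at ωB97X-D/6-311+G(d,p) and 4.7 kcal/mol at ωB97M-V/def2-TZVP. I go through the shifts one at a time. Taking them in turn, with B3LYP-D3(BJ)/def2-SVP as the reference, B3LYP/6-31G(d)//B3LYP-D3(BJ)/def2-SVP moves the barrier, counted from the reactant at its lowest located minimum, by no more than 0.8 kcal/mol, in electronic energy in the gas phase: the two values count as about the same. Next, with B3LYP-D3(BJ)/def2-SVP as the reference, M06-2X/6-311+G(d,p)//B3LYP-D3(BJ)/def2-SVP gives a barrier, counted from the reactant at its lowest located minimum, that is 1.4 kcal/mol higher, in electronic energy in the gas phase. Then, with B3LYP-D3(BJ)/def2-SVP as the reference, ωB97X-D/6-311+G(d,p)//B3LYP-D3(BJ)/def2-SVP moves the barrier, counted from the reactant at its lowest located minimum, by no more than 0.1 kcal/mol, in electronic energy in the gas phase: the two values count as about the same.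

Last, I look at where the path ends, at the closed ring. The step shows a -32.6 kcal/mol reaction energy in electronic energy between the minima at the two ends of the path at B3LYP-D3(BJ)/def2-SVP in the gas phase. The step carries a -42.7 kcal/mol reaction energy in electronic energy between the minima at the two ends of the path at ωB97M-V/def2-TZVP//B3LYP-D3(BJ)/def2-SVP in the gas phase.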